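Which bonds change between which atoms in this step, and what barrier does it carry? Read from the structures, the step is `[CH3:7][OH:1].CC(C)OC[CH:5]=[O:3]>>[CH2:7]=[O:1].CC(C)OC[CH2:5][OH:3]`, and its reacting atoms sit in two groups: a hydroxyl group on the single carbon of methanol, `CO`, and an aldehyde group at the end of isopropoxyacetaldehyde, `CC(C)OCC=O`. The step drawn here, read from left to right, is an uncatalysed transfer of two hydrogens from an alcohol to a carbonyl group.

In methanol, C7 bears O1 and three hydrogens, one of which is H7, and O1 bears H1. In the aldehyde, C5 is double-bonded to O3 and bears one hydrogen and a methylene carbon. That methylene carbon bears the ether oxygen, and the ether oxygen bears an isopropyl group. O3 bears no hydrogen as drawn. All the molecules on both sides of the arrow are neutral, and none of them contains a ring. The methylene carbon, the ether oxygen and the isopropyl group keep all their bonds.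

Two hydrogens change partner in the same step. H7 passes from carbon to carbon: H7-C7 breaks and H7-C5 forms. H1 passes from oxygen to oxygen: O1-H1 breaks and H1-O3 forms. Two bonds therefore form and two break. C7-O1 rises to a double bond, and C5-O3 drops to a single bond.

The right-hand side holds formaldehyde, `[CH2:7]=[O:1]`, in which C7 now bears two hydrogens, and the alcohol `CC(C)OC[CH2:5][OH:3]`, in which C5 now bears two hydrogens and O3 bears the former H1.

On geometries from B3LYP-D3(BJ)/def2-SVP throughout: electronic energies in the gas phase, with barriers from the separated molecules. +1.6 kcal/mol: by so much this step's barrier moves from M06-2X/def2-TZVP, 26.8 kcal/mol, to ωB97M-V/def2-TZVP, 28.4 kcal/mol. Eight of ten of the 92 steps of its class computed alike show a move between +0.9 kcal/mol and +1.6 kcal/mol, with a median of +1.3 kcal/mol: this step lies at the upper edge of that span. A next step of this class computed alike: its barrier at M06-2X/def2-TZVP plus the class's median, give or take 0.4 kcal/mol, is what to expect at ωB97M-V/def2-TZVP: it held in eight of ten or more of these steps. For this step too the sum came within the allowance: 28.1 kcal/mol, 0.3 kcal/mol from its barrier at ωB97M-V/def2-TZVP; with nothing added the two barriers lie 1.6 kcal/mol apart; this step is one of the 92 steps counted.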